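A: Start with the bonds. In `C/[C:5]([OH:6])=[C:2](\N)[N:3]=O` two bonds must go and one must come: C2-N3 breaks, C5-O6 breaks, and O6-N3 forms.
B: Which groups are those, in words?
A: C2 carries the nitroso group through N3 and also an amino group. C5 carries the hydroxyl group through O6 and also a methyl group. C2 and C5 are joined by the double bond of the reactant.
B: So the hydroxyl oxygen passes from carbon to the nitroso nitrogen, and the nitrogen leaves its carbon in the same step. What remains?
A: Two molecules. One is `O=[N:3][OH:6]`, where O6 is now attached to N3. The other is `C[C:5]#[C:2]N`, in which C2 and C5 are drawn with a triple bond, the amino group still on C2 and the methyl group still on C5.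
B: And the saddle point?
A: There the reacting atoms C2, N3, O6 and C5 form a ring of four atoms.
B: Then the open questions are plain. How high is the barrier of this step? How much does the number move when the level changes?
A: A convention comes before any energy: barriers are counted from the minimum at the reactant end of the path; unless something else is named they are given in electronic energy, in the gas phase, at B3LYP-D3(BJ)/def2-SVP. The saddle point and the minima on both sides were optimised at that level, and every other level is a single point on those geometries.
B: Begin with the geometry's own level, then.
A: For the climb the calculation gives an 85.2 kcal/mol barrier in electronic energy above the minimum at the reactant end of the path at B3LYP-D3(BJ)/def2-SVP in the gas phase. Across the whole step it gives a reaction energy of 46.9 kcal/mol in electronic energy between the minima at the two ends of the path at B3LYP-D3(BJ)/def2-SVP in the gas phase.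
B: Keep the functional and the basis set and leave the dispersion term out. What comes of the barrier?
A: The calculation gives an 84.9 kcal/mol barrier in electronic energy above the minimum at the reactant end of the path at B3LYP/def2-SVP//B3LYP-D3(BJ)/def2-SVP in the gas phase. Set against the starting level, going from B3LYP-D3(BJ)/def2-SVP to B3LYP/def2-SVP//B3LYP-D3(BJ)/def2-SVP, in electronic energy in the gas phase, moves the barrier, counted from the minimum at the reactant end of the path, by 0.2 kcal/mol, which counts as about the same.
B: And the reaction energy there?
A: The calculation gives a reaction energy of 45.0 kcal/mol in electronic energy between the minima at the two ends of the path at B3LYP/def2-SVP//B3LYP-D3(BJ)/def2-SVP in the gas phase.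
B: Now the other functional, with the other basis set.
A: Here the calculation gives an 89.2 kcal/mol barrier in electronic energy above the minimum at the reactant end of the path at ωB97M-V/def2-TZVP//B3LYP-D3(BJ)/def2-SVP in the gas phase. Between the two ends it gives a reaction energy of 42.9 kcal/mol in electronic energy between the minima at the two ends of the path at ωB97M-V/def2-TZVP//B3LYP-D3(BJ)/def2-SVP in the gas phase.
B: What is the shift of the barrier against the geometry's own level?
A: By the calculation, going from B3LYP-D3(BJ)/def2-SVP to ωB97M-V/def2-TZVP//B3LYP-D3(BJ)/def2-SVP, in electronic energy in the gas phase, raises the barrier, counted from the minimum at the reactant end of the path, by 4.1 kcal/mol.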